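Notes to self, this bicycle again. At the reactant end of the path the molecule is one closed cage, `COC[C@@H]1C[C@H:6]2[CH:2]=[N:4][C@@H:7]1[N:3]=[N:5]2`, with two bridgehead carbons, C6 and C7. Three bridges join them. One is the carbon-nitrogen double bond C2=N4, with C2 on C6 and N4 on C7. One is the nitrogen-nitrogen double bond N3=N5, with N5 on C6 and N3 on C7. The third is a saturated two-carbon bridge: a methylene next to C6, then a ring carbon next to C7 that carries the methoxymethyl group.

The whole step as drawn: `COC[C@@H]1C[C@H:6]2[CH:2]=[N:4][C@@H:7]1[N:3]=[N:5]2>>COC[C@@H]1C[CH:6]=[CH:2][N:4]=[CH:7]1.[N:5]#[N:3]`.

The step drawn here, read from left to right, is a retro-Diels-Alder loss of dinitrogen from the bicyclic adduct of an azine and an alkene.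

Reading across the arrow, C6-N5 breaks and N3-C7 breaks. Those are the only two bonds that go, and no new connection between atoms appears anywhere. The rest is a reshuffling of bond orders. C6-C2 rises to a double bond. C7-N4 rises to a double bond. N4-C2 drops to a single bond. N5-N3 goes from the double bond of the bridge to the triple bond of dinitrogen. The other product is a single ring, `COC[C@H]1C=NC=CC1`. That ring has six atoms, one of them nitrogen, and the methoxymethyl group stays on its saturated carbon.

What is open, then? How high is the climb? Where on the path does the transition state lie? Do the two breaking bonds change together or one after the other? Does the path run in a single stage or in several?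

Conventions, for later me. What follows is electronic energy at B3LYP-D3(BJ)/def2-SVP in the gas phase wherever nothing else is named, with each barrier counted from the minimum at the reactant end of the path. Bond orders are Wiberg bond orders in the IAO basis and charges are IAO charges.

Now walk the path, keeping both eyes on the two carbon-nitrogen bonds of the bridge. At 2% of the stretch of the path in which the bonds change the electronic energy at B3LYP-D3(BJ)/def2-SVP in the gas phase is 1.4 kcal/mol above the minimum at the reactant end of the path, with C6-N5 at 1.59 Å (bond order 0.87), N3-C7 at 1.57 Å (0.88).

Next stop is the top of the climb. The calculation has a 7.9 kcal/mol barrier in electronic energy above the minimum at the reactant end of the path at B3LYP-D3(BJ)/def2-SVP in the gas phase. Right beside it stands an 11.5 kcal/mol barrier in electronic energy above the minimum at the reactant end of the path at ωB97M-V/def2-TZVP//B3LYP-D3(BJ)/def2-SVP in the gas phase.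

Where is that top? The transition state lies at 28% of the stretch of the path in which the bonds change. What do the same two bonds look like at that spot? At 28% of the stretch of the path in which the bonds change the electronic energy at B3LYP-D3(BJ)/def2-SVP in the gas phase is 7.9 kcal/mol above the minimum at the reactant end of the path, with C6-N5 at 1.86 Å (bond order 0.56), N3-C7 at 1.80 Å (0.59). Judged by how far the bond changes have come, the transition state is early.

Now the question of sequence, for the two breaking bonds. At the transition state, C6-N5 and N3-C7 are about equally far along. Each bond also has its own midpoint to note down. C6-N5 reaches half of its change at 34% of the stretch of the path in which the bonds change, and N3-C7 reaches half of its change at 36% of that stretch.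

And the number of stages? The path has a single stage.

Past the top, the things to watch stay the same: the two distances across the cage, their bond orders, and where the energy now stands against the start. At 73% of the stretch of the path in which the bonds change the electronic energy at B3LYP-D3(BJ)/def2-SVP in the gas phase is 11.3 kcal/mol below the minimum at the reactant end of the path, with C6-N5 at 2.30 Å (bond order 0.12), N3-C7 at 2.25 Å (0.13). The point at 73% of that stretch is not the path's end: its energy stands 21.3 kcal/mol above the minimum at the product end of the path. For the step as a whole the calculation has a -32.6 kcal/mol reaction energy in electronic energy between the minima at the two ends of the path at B3LYP-D3(BJ)/def2-SVP in the gas phase.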